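`[cH:3]1cccc2[c:2]1[c:7]([cH:6]cc2)-[c:4]1[c:5]2c(n([n:1]1)CC(C)(C)CO)ncnc2N`
`c1c(C)ccc(-n2c[n:15][c:12]3[n:9]([n:10]cc3c2=O)-[c:11]2[n:16]3c(c(C#N)c[n:14]3)nc(C)[cH:8]2)c1`

The part that moves is the single bond C7-C4 in molecule A, `[cH:3]1cccc2[c:2]1[c:7]([cH:6]cc2)-[c:4]1[c:5]2c(n([n:1]1)CC(C)(C)CO)ncnc2N`, and the single bond N9-C11 in molecule B, `c1c(C)ccc(-n2c[n:15][c:12]3[n:9]([n:10]cc3c2=O)-[c:11]2[n:16]3c(c(C#N)c[n:14]3)nc(C)[cH:8]2)c1`. In each the step is the passage of two linked aromatic rings through one plane. Both axes leave a pyrazole ring, and in both drawings that pyrazole ring is fused to a pyrimidine ring. Behind both energies and geometries stands the neural network potential OrbMol v2. The axes differ at the pyrazole end: C4 is a ring carbon in molecule A, whereas N9 is a ring nitrogen in molecule B. The partners differ too: C7 is a ring carbon of a naphthalene, and C11 is a ring carbon of the pyrimidine ring in a second pyrazolopyrimidine. The molecules differ in more than the groups next to the axis. Molecule A carries an amino group on its pyrimidine ring and a branched, hydroxyl-ended chain on a pyrazole nitrogen, while molecule B carries a methylphenyl group on a pyrimidinone ring, and a methyl group and a nitrile on its partner. Around C7-C4 of molecule A, C5 belongs to a fused ring, N1 is bare, C2 belongs to a fused ring and C6 bears a hydrogen. Around N9-C11 of molecule B, C12 belongs to a fused ring, N10 is bare, N16 belongs to a fused ring and C8 bears a hydrogen.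

Take the first case. At the top C2 of molecule A faces N1 and C6 faces C5. The angle between the two ring planes of molecule A reads 15° at the top, against about 55° at the outset and about 55° at the finish. In the naphthalene, H3 sits on a ring carbon bonded to C2. Where C2 of molecule A passes N1, the nearest approach is H3···N1 at 2.16 Å. Values are gas-phase electronic energy, counted from the first minimum. The path passes through a saddle point 13.1 kcal/mol above the start for molecule A. One starting conformer of each molecule was followed. The end of molecule A lies at 0.4 kcal/mol against the start, which counts as level.

Now take the second case. In the flat form of molecule B C12 lines up with C8, and N10 with N16. The angle between the two ring planes of molecule B goes from about 55° at the outset to 0° at the top and to about 50° at the finish. The torsion C12-N9-C11-N16 of molecule B measures 180° at the top. N9-C11 of molecule B is 1.40 Å at all three points. The angle N10-N9-C11 of molecule B reads 122° at the top, against 121° at the outset and 121° at the finish. In the drawing, N15 is a pyrimidinone atom bonded to C12, and H8 sits on C8. Where C12 of molecule B passes C8, the nearest approach is N15···H8 at 2.14 Å. Likewise, N14 is bonded to N16 in the outer pyrazole ring. Where N10 of molecule B passes N16, N10···N14 closes to 2.69 Å at the top. The turn requires a climb of 4.5 kcal/mol to the saddle point for molecule B. The potential was trained to match ωB97M-V in def2-TZVPD. The end of molecule B lies at 0.1 kcal/mol against the start, which counts as level. Each molecule has one computed saddle point here, and more may exist. Setting the two climbs side by side gives the final result. Molecule B passes over a barrier 8.6 kcal/mol lower than that of molecule A.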